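What sits at the reacting atoms as drawn? One member reacts as `COC(=O)c1ccc(/[C:4]([CH3:7])=[CH:2]/[CH:1]=[O:5])cc1>>COC(=O)c1ccc([C:4](=[CH2:7])/[CH:2]=[CH:1]\[OH:5])cc1`. Its partner reacts as `CC/[C:4]([CH3:7])=[CH:2]/[CH:1]=[O:5]>>CC[C:4](=[CH2:7])/[CH:2]=[CH:1]\[OH:5]`. In both, H7 leaves the methyl carbon C7 and lands on the carbonyl oxygen O5: H7-C7 breaks and H7-O5 forms. In the same step C7-C4 and C2-C1 rise to double bonds, while C4-C2 and C1-O5 drop to single bonds. The chain C7, C4, C2, C1, O5 is drawn alike in both. Only the group on C4 differs: 4-(methoxycarbonyl)phenyl in one member, ethyl in the other. C4 is bonded to C7, the carbon that gives up H7.

What has to be known is whether that group touches the barrier. From the structures one would expect the aryl ring to delocalize into the conjugated chain along the whole path. The forecaster reasoned that loosening the carbon-hydrogen bond at C7 would push electron density toward C4 and C2. It mistakenly reasoned that the ring with its para ester would accept and spread that density; in fact resonance carries charge from C7 to C2 and O5, not onto C4 or into the ring there. On that premise, the forecaster expected the transition state to gain more from the ring than the reactant would. The forecaster thought that ethyl would offer nothing comparable. The forecaster expected the 4-(methoxycarbonyl)phenyl member to have the lower barrier, and it reasoned that the margin would stay limited because part of the conjugative gain would already be present in the reactant.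

Energies are given in electronic energy at ωB97M-V/def2-TZVP//B3LYP-D3(BJ)/def2-SVP in the gas phase, unless something else is named, and a barrier is counted from the reactant at its lowest located minimum. On the direction: the blind forecast that the 4-(methoxycarbonyl)phenyl member would have the lower barrier holds: the barrier in electronic energy above the reactant at its lowest located minimum at ωB97M-V/def2-TZVP//B3LYP-D3(BJ)/def2-SVP in the gas phase for the 4-(methoxycarbonyl)phenyl member, 28.4 kcal/mol, is lower than that for the ethyl member, 30.2 kcal/mol. The blind forecast of 1.5 kcal/mol for the gap by which the 4-(methoxycarbonyl)phenyl member would lie below the other, both barriers taken in electronic energy above the reactant at its lowest located minimum at ωB97M-V/def2-TZVP//B3LYP-D3(BJ)/def2-SVP in the gas phase, came out 0.3 kcal/mol too small, which counts as a hit. Put as one difference, the barrier in electronic energy above the reactant at its lowest located minimum at ωB97M-V/def2-TZVP//B3LYP-D3(BJ)/def2-SVP in the gas phase of the 4-(methoxycarbonyl)phenyl member lies 1.8 kcal/mol below that of the ethyl member.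

What, then, do the two transition states look like? The charges are IAO charges and the bond orders are of Wiberg's kind, in the IAO basis, at B3LYP-D3(BJ)/def2-SVP. Begin with the bond nearest the change, H7-C7, and ask how it stands against H7-O5. At the transition state of the 4-(methoxycarbonyl)phenyl member, H7-C7 and H7-O5 are about equally far along. H7-C7 and H7-O5 are about equally far along at the transition state of the ethyl member. And where on the path does the saddle point sit? The transition state is central in both members. Do the members part in progress or in charge on the atoms that carry the hydrogen across? The two members are about the same in the share of its change in bond order that H7-O5 has made, the share of its change in bond order that H7-C7 has made, the charge on H7, the charge on C7 and the charge on O5, all at the transition state.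

Where does the step end? The reaction energy in electronic energy between the reactant and the product, each at its lowest located minimum at ωB97M-V/def2-TZVP//B3LYP-D3(BJ)/def2-SVP in the gas phase for the ethyl member, 9.3 kcal/mol, is higher than that for the 4-(methoxycarbonyl)phenyl member, 7.5 kcal/mol.

One question remains: does the order of the two barriers hang on the method? The barrier in electronic energy above the reactant at its lowest located minimum at B3LYP-D3(BJ)/def2-SVP in the gas phase for the 4-(methoxycarbonyl)phenyl member, 26.4 kcal/mol, is lower than that for the ethyl member, 27.8 kcal/mol.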